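What has to happen to an azide and an alkene before a five-membered ring can close between them, and how high is the price? Start with the names: partner A is `[N-:6]=[N+:8]=[N:2]c1ccccc1Cl`, which bears N2, N6 and N8, and partner B is `[CH2:3]=[C:1](C)C`, which bears C1 and C3. The labelled reaction is `Clc1ccccc1[N:2]=[N+:8]=[N-:6].C[C:1](C)=[CH2:3]>>C[C:1]1(C)[N:2](c2ccccc2Cl)[N:8]=[N:6][CH2:3]1`. In partner A the three nitrogens stand in a chain, N2 bearing the chlorophenyl ring, N8 in the middle with the formal positive charge, N6 at the end with the formal negative one. In partner B, C1 carries two methyl groups and C3 is a methylene end. Two bonds form, N2-C1 and N6-C3. C1-C3 drops to a single bond, and N2-N8 drops to a single bond as well.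

The two new bonds join unlike ends: the substituted nitrogen meets the substituted carbon, the terminal nitrogen meets the methylene carbon. How close are the two pairs at the saddle point? In the optimised structure N6-C3 at the transition state, 2.08 Å, is shorter than N2-C1, 2.23 Å. Distances alone say nothing about bonding, and a definition is needed here: the charges are IAO charges and the bond orders are of Wiberg's kind, in the IAO basis, at B3LYP-D3(BJ)/def2-SVP. With that settled, the bond order of N2-C1 at the transition state, 0.27, is smaller than that of N6-C3, 0.40. What of the alkene bond that has to give way? It shows a C1-C3 bond order of 1.50 at the transition state. Where between the two ends does this geometry lie? By the bond orders, on average the two forming bonds stand at 35% of their change in bond order, and this is an early transition state. Is there any pause on the way? The computed path says that along the path the bonds change in one stage.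

Which partner hands over electrons? Both frontier pairings have to be weighed, and the gap from the HOMO of partner A to the LUMO of partner B at B3LYP-D3(BJ)/def2-SVP, 6.9 eV, is larger than the gap from the HOMO of partner B to the LUMO of partner A at B3LYP-D3(BJ)/def2-SVP, 5.4 eV. The charge count at the saddle point is that partner B has given up 0.11 e of charge at the transition state.

Now the cost, and a convention is needed before it: barriers are counted from the separated molecules; unless something else is named they are given in electronic energy, in the gas phase, at ωB97M-V/def2-TZVP//B3LYP-D3(BJ)/def2-SVP. What must each partner pay to take up its shape? Here the electronic distortion energy of partner B at B3LYP-D3(BJ)/def2-SVP in the gas phase, 8.6 kcal/mol, is smaller than that of partner A, 22.1 kcal/mol. The calculation arrives at a barrier in electronic energy above the separated molecules at ωB97M-V/def2-TZVP//B3LYP-D3(BJ)/def2-SVP in the gas phase that comes to 17.4 kcal/mol. Where does the step end? At the ring `CC1(C)CN=NN1c1ccccc1Cl`, with a reaction energy in electronic energy between the separate, relaxed molecules of the two sides at ωB97M-V/def2-TZVP//B3LYP-D3(BJ)/def2-SVP in the gas phase that comes to -30.5 kcal/mol.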